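In `N#C[C:8]([CH:4]=[CH2:7])=[CH2:3].C[C:1](c1ccco1)=[S:9]>>C[C@@:1]1(c2ccco2)[CH2:7][CH:4]=[C:8](C#N)[CH2:3][S:9]1` two bonds have to form, C7-C1 and C3-S9. C1-S9 drops to a single bond, and so do C7-C4 and C8-C3, while C4-C8 rises to a double bond. The step drawn here, read from left to right, is a hetero-Diels-Alder reaction of a diene with a thiocarbonyl compound. C8 carries the cyano group, and C1 carries a methyl group and the furan ring. The atoms C1, C7, C4, C8, C3 and S9 make up the new ring of six atoms in the product, and C8 keeps the cyano group. The transition state is exo, with a ring of six reacting atoms. How high does the saddle point between the two ends lie? Which kind of energy does that height refer to, and from which zero is it counted?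

Each answer needs a convention. Unless something else is named, an energy here is an electronic energy at ωB97M-V/def2-TZVP on geometries from B3LYP-D3(BJ)/def2-SVP in the gas phase and a barrier is counted from the separated molecules. The saddle point then stands at a barrier of 13.4 kcal/mol in electronic energy above the separated molecules at ωB97M-V/def2-TZVP//B3LYP-D3(BJ)/def2-SVP in the gas phase. Zero-point energy enters next, and the same saddle point stands at a barrier of 14.5 kcal/mol in electronic energy with zero-point energy above the separated molecules at ωB97M-V/def2-TZVP//B3LYP-D3(BJ)/def2-SVP in the gas phase. The enthalpy of activation is the enthalpy of the transition state minus that of the starting point, with zero-point and thermal terms included. The corresponding figure here is a barrier of 14.0 kcal/mol in enthalpy above the separated molecules at ωB97M-V/def2-TZVP//B3LYP-D3(BJ)/def2-SVP in the gas phase. Free energy is the next kind, and the calculation places the saddle point at a barrier of 27.9 kcal/mol in free energy (harmonic, 1 atm) above the separated molecules at ωB97M-V/def2-TZVP//B3LYP-D3(BJ)/def2-SVP in the gas phase. The treatment of low modes gives a barrier of 28.6 kcal/mol in free energy (low modes after Grimme, 1 atm) above the separated molecules at ωB97M-V/def2-TZVP//B3LYP-D3(BJ)/def2-SVP in the gas phase. With the other standard state, the harmonic treatment gives a barrier of 26.0 kcal/mol in free energy (harmonic, 1 M) above the separated molecules at ωB97M-V/def2-TZVP//B3LYP-D3(BJ)/def2-SVP in the gas phase. The Grimme treatment gives a barrier of 26.7 kcal/mol in free energy (low modes after Grimme, 1 M) above the separated molecules at ωB97M-V/def2-TZVP//B3LYP-D3(BJ)/def2-SVP in the gas phase.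

From where is the climb counted? The two partners also form a complex, and this minimum at the reactant end of the path is a starting point of its own. That zero brings a barrier of 15.3 kcal/mol in electronic energy above the complex of the two partners at ωB97M-V/def2-TZVP//B3LYP-D3(BJ)/def2-SVP in the gas phase. For the harmonic free energy it brings a barrier of 19.5 kcal/mol in free energy (harmonic, 1 atm) above the complex of the two partners at ωB97M-V/def2-TZVP//B3LYP-D3(BJ)/def2-SVP in the gas phase. As for the distance between the two zeros, counted from the complex of the two partners the barrier in electronic energy at B3LYP-D3(BJ)/def2-SVP in the gas phase is 3.3 kcal/mol higher than counted from the separated molecules. The depth of the complex is no sharp number here: in a double-zeta basis close partners borrow each other's basis functions, and that lowers both the complex and the transition state by a few kcal/mol against the separated molecules.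

The remaining question is where the step leads. The step has a reaction energy that comes to -25.9 kcal/mol in electronic energy between the minima at the two ends of the path at B3LYP-D3(BJ)/def2-SVP in the gas phase. The step shows a reaction energy that comes to -31.7 kcal/mol in electronic energy between the minima at the two ends of the path at ωB97M-V/def2-TZVP//B3LYP-D3(BJ)/def2-SVP in the gas phase.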